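Take the bonds that have to be made and broken in `C[C:5](=[S:7])[O:4][c:8]1cccc(Cl)c1>>C[C:5]([S:7][c:8]1cccc(Cl)c1)=[O:4]`: C8-S7 forms and C8-O4 breaks. The step drawn here, read from left to right, is a 1,3 shift of an aryl group from oxygen to sulfur in O-aryl thiono compounds.

Now read what sits around those bonds. C8 is a carbon of the six-membered ring, and the chlorine stands meta to it. O4 and S7 are both bound to C5, and C5 also carries a methyl group. You can see from the two drawings that the bonds at C5 must change as well: C5-S7 drops to a single bond, and O4-C5 rises to a double bond.

So what do you need to ask? How long are C8-S7 and C8-O4 at the transition state? How far has each bond come there? How is charge shared among the reacting atoms? And how high is the climb?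

Start with the distances. The reactant has a C8-O4 distance of 1.39 Å at the reactant end of the path. Next comes 2.29 Å for C8-S7 and 1.86 Å for C8-O4 at the transition state, and the new bond ends up with a C8-S7 distance of 1.78 Å at the product end of the path.

How far has each bond come? By bond order is meant the Wiberg bond order in the IAO basis, by charge the IAO charge, at B3LYP-D3(BJ)/def2-SVP. For the two bonds at C8 you have a C8-S7 bond order of 0.54 at the transition state and a C8-O4 bond order of 0.44. C8-S7 stands at 53% of its change in bond order, and C8-O4 stands at 54% of its change in bond order. The two bonds at C5 show an O4-C5 bond order of 1.49 and a C5-S7 bond order of 1.38.

Where does that place the structure between reactant and product? The transition state is central, and the path runs in one stage.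

What about charge on the way up? Sulfur starts with a charge of -0.13 e on S7 at the reactant end of the path and carries a charge of -0.03 e on S7 at the transition state. Oxygen starts with a charge of -0.28 e on O4 at the reactant end of the path and carries a charge of -0.34 e on O4 at the transition state. The migrating ring carbon has a charge of 0.20 e on C8 at the reactant end of the path and then a charge of 0.16 e on C8 at the transition state.

Now turn to the energy. Unless something else is named, an energy here is an electronic energy at ωB97M-V/def2-TZVP on geometries from B3LYP-D3(BJ)/def2-SVP in the gas phase and a barrier is counted from the reactant at its lowest located minimum. How high is the climb? The calculation gives a 43.3 kcal/mol barrier in electronic energy above the reactant at its lowest located minimum at ωB97M-V/def2-TZVP//B3LYP-D3(BJ)/def2-SVP in the gas phase. And where does the step end? It ends with a -12.0 kcal/mol reaction energy in electronic energy between the reactant and the product, each at its lowest located minimum at ωB97M-V/def2-TZVP//B3LYP-D3(BJ)/def2-SVP in the gas phase.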